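`CC[C:6](=[CH2:2])[CH2:7][O:9][S@@:4](C)=O`

C2-S4 has to be made and C7-O9 has to be broken to get across `CC[C:6](=[CH2:2])[CH2:7][O:9][S@@:4](C)=O>>CC[C:6]([CH2:2][S@:4](C)(=O)=[O:9])=[CH2:7]`. As drawn, from left to right, this step is a [2,3] rearrangement of an allyl sulfinate to an allyl sulfone. In the reactant, S4 carries a methyl group, a doubly bonded oxygen and O9, and O9 is joined by a single bond to the methylene carbon C7. C7 is bonded to C6, which bears an ethyl group and a double bond to the terminal methylene carbon C2. In the product, C2 is bonded to S4 and to C6. C2-C6 drops to a single bond, C6-C7 rises to a double bond, and C7 is now the terminal methylene carbon. O9, freed from C7, is bonded to S4 alone, and O9-S4 rises to a double bond. The sulfur of the product carries two doubly bonded oxygens and the methyl group. At the saddle point the reacting atoms S4, O9, C7, C6 and C2 form a ring of five atoms. Every barrier is taken from the reactant at its lowest located minimum; all barriers rest on electronic energies from B3LYP-D3(BJ)/def2-SVP; the geometries are those optimised in the gas phase, and a solvent model enters by single-point energies on them. For this step a barrier of 35.7 kcal/mol in the gas phase stands beside one of 34.0 kcal/mol in a conductor-like polarizable continuum model of toluene, a shift of -1.7 kcal/mol with the change of medium. Looking at all 96 counted steps of this class, a median shift of -1.7 kcal/mol is found, and a span of -2.4 kcal/mol to -1.4 kcal/mol for eight of ten; this step is one of the counted; it lies within that span. Should a further step of the class come up, take 1.7 kcal/mol off its barrier in the gas phase to estimate the one in the conductor-like model of toluene; the margin that goes with the estimate is 0.7 kcal/mol (so far does the span reach from its median); the margin tells how well the one medium's barrier can stand in for the other's, nothing on the continuum model's accuracy. Put to this step, the rule gives 35.7 kcal/mol less 1.7 kcal/mol, or 34.0 kcal/mol: to the tenth the barrier computed in the conductor-like model of toluene; had nothing been taken off, 1.7 kcal/mol would lie between the two.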